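On seeing `O=[CH:8][NH:6][CH:9]=O`, the forecaster pictured the reacting atoms H9, C9, N6 and C8 as a small ring at the transition state. The products to be reached are `O=[CH2:8]` and `O=[C:9]=[NH:6]`. Read off the drawings: C8-H9 forms, C9-H9 breaks, and N6-C8 breaks.

How high would such a step stand? The forecaster reasoned that a hydrogen handed from one carbon to another would want a nearly linear arrangement, which a ring of this size could not comfortably offer. The forecaster argued that the nitrogen lone pair would be shared with both carbonyl groups, so that partial double-bond character in N6-C8 should also have to be given up. The forecaster thought the oxygen on C9 would help somewhat. From this it expected a high barrier.

Where would the saddle point lie? The forecaster judged the step to cost energy overall and expected a transition state close to the products. It expected C9-H9 to be stretched beyond its normal length, and it expected N6-C8 to be extended further.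

The data set of Grambow, Pattanaik and Green gives the saddle point and the energies at ωB97X-D3/def2-TZVP: electronic energies in the gas phase, each side as the set optimised it, the molecules of a side together as one complex. Ours, at B3LYP-D3(BJ)/def2-SVP on the set's geometries, are the bond orders (Wiberg, IAO basis), the IAO charges and any energy named at that level. The set checked that the motion of the imaginary mode fits the bonds that change, and it reports no path followed down from the saddle point.

What has to be known about the hydrogen is where it sits between its two carbons. The reference is a C9-H9 distance of 1.10 Å in the reactant. The optimised saddle point has a C9-H9 distance of 1.49 Å at the transition state. On that distance, the forecast of 1.40 Å for C9-H9 was 0.09 Å too short, which counts as a hit. The other side of the hydrogen also needs a number: C9-H9 at the transition state, 1.49 Å, is longer than C8-H9, 1.32 Å.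

Next, what of the bond from nitrogen to the departing carbon? In the calculation there is an N6-C8 distance of 1.38 Å in the reactant. Beside it stands an N6-C8 distance of 1.76 Å at the transition state. The forecast of 1.95 Å for N6-C8 was 0.19 Å too long.

Lengths alone say nothing of shares, and bond orders are the next thing to ask for. For the hydrogen's old bond, C9-H9 has made 66% of its change in bond order. For its new bond, C8-H9 has made 56% of its change in bond order, and for the bond to nitrogen, N6-C8 has made 55% of its change in bond order. The remaining ring bond appears as C9-N6 with a bond order of 1.52. As an overall figure, the three forming and breaking bonds have made 59% of their change in bond order on average. The same analysis yields a synchronicity of 0.94 at the transition state. As to the position of the saddle point, the blind forecast that the transition state would be late does not hold: this is a central transition state.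

Does charge shift on the hydrogen? The charges show 0.10 e on H9 in the reactant and 0.04 e on H9 at the transition state.

Only the energies remain to be asked for. Between the two sides the calculation finds a 21.2 kcal/mol reaction energy. For the way back there is a reverse barrier of 54.4 kcal/mol above the products' complex. The forward climb comes out as a barrier of 75.6 kcal/mol above the reactant. Against that figure, the blind forecast of 62.0 kcal/mol for the barrier was 13.6 kcal/mol too low.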